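The forecaster reasoned at first sight that this unsaturated lactone should shed carbon dioxide in one concerted move. It judged the step a six-electron pericyclic extrusion.

Here is what the drawing offers. The reactant is `O=[C:8]1[CH2:1][C:9](c2cccc(F)c2)=[CH:5][CH2:3][O:2]1`, a six-membered ring with a fluorophenyl group on the alkene carbon C9. Going round the ring, the atoms are C8, C1, C9, C5, C3 and O2, and O2 closes back onto C8. C8 carries the carbonyl oxygen. The two bonds that break are C1-C8 and C3-O2. C8 and O2 leave as carbon dioxide, `O=[C:8]=[O:2]`, and the four carbons C1, C9, C5 and C3 stay behind as the diene `[CH2:3]=[CH:5][C:9](=[CH2:1])c1cccc(F)c1`. C1-C9 and C5-C3 each rise to a double bond, and C9-C5 drops to a single bond. O2-C8 rises to a double bond.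

The forecaster reasoned that two sigma bonds would be traded for a new carbon-oxygen pi bond and the diene conjugation. It thought the gain from carbon dioxide would be bought only late along the path. The fluorophenyl group should help by conjugating with the forming diene. The forecaster concluded that the barrier should sit somewhat below that of the bare parent lactone. It thought the polar C3-O2 would break with the larger stretch, while C1-C8 would lag slightly. Both bonds should be well beyond their normal lengths at the transition state. The forecaster argued that the step would stay uphill until carbon dioxide was nearly formed, so the transition state should lie on the product side.

Now to the calculation, and to the question any chemist asks of a step like this: how high is the climb? The level is ωB97M-V/def2-TZVP//B3LYP-D3(BJ)/def2-SVP in the gas phase and the energies are given in electronic energy, unless something else is named; a barrier is counted from the reactant at its lowest located minimum. The calculation puts the climb out of the ring at a barrier of 42.6 kcal/mol in electronic energy above the reactant at its lowest located minimum at ωB97M-V/def2-TZVP//B3LYP-D3(BJ)/def2-SVP in the gas phase. The blind forecast of 38.0 kcal/mol for the barrier in electronic energy above the reactant at its lowest located minimum at ωB97M-V/def2-TZVP//B3LYP-D3(BJ)/def2-SVP in the gas phase came out 4.6 kcal/mol too low. Setting the two ends of the reaction side by side gives a 2.7 kcal/mol reaction energy in electronic energy between the separate, relaxed molecules of the two sides at ωB97M-V/def2-TZVP//B3LYP-D3(BJ)/def2-SVP in the gas phase.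

Next come the two bonds that break, one at a time. The carbon-carbon bond of the ring has C1-C8 at 1.52 Å at the reactant end of the path and C1-C8 at 1.72 Å at the transition state. The forecast of 2.15 Å for C1-C8 came out 0.43 Å too long. The carbon-oxygen bond of the ring has C3-O2 at 1.43 Å at the reactant end of the path and C3-O2 at 2.23 Å at the transition state. The forecast of 2.25 Å for C3-O2 came out 0.02 Å too long, which counts as a hit.

Lengths give one view of the saddle point, and bond orders give another. For those, charges are IAO charges and bond orders are Wiberg bond orders in the IAO basis, at B3LYP-D3(BJ)/def2-SVP. The two breaking bonds carry a C1-C8 bond order of 0.67 at the transition state and a C3-O2 bond order of 0.27. The carbon dioxide unit in the making shows an O2-C8 bond order of 1.50. Among the four carbons, the optimised structure has a C1-C9 bond order of 1.22, a C5-C3 bond order of 1.54 and a C9-C5 bond order of 1.35. C1-C8 has covered 30% of the way to its product bond order, and C3-O2 has covered 71% of the way to its product bond order. On average the two breaking bonds stand at 51% of their change in bond order. On where the saddle point sits along the path, the blind forecast that the transition state would be late does not hold: the saddle point is central.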